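A: Start from the drawing, `[H]/[N:4]=[N:9]\[C:6](=C)[CH2:7][OH:8]`. C6 carries three things: a terminal methylene group through a double bond, the azo nitrogen N9, and the methylene carbon C7. C7 bears the hydroxyl oxygen O8, and O8 holds H8. On the other side, N9 is doubly bonded to N4, which has one hydrogen of its own.

B: And the products?

A: `[O:8]=[CH2:7]` and `C=[C:6]=[N:9][NH2:4]`. The hydroxymethyl arm leaves as formaldehyde, and the rest keeps the nitrogens.

B: Then name the bonds.

A: O8-H8 breaks and N4-H8 forms: the hydroxyl hydrogen passes to the outer nitrogen. C7-C6 breaks, which frees the carbonyl fragment. C7-O8 rises to a double bond. C6-N9 rises to a double bond. N9-N4 drops to a single bond.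

B: Follow the atoms round: H8, O8, C7, C6, N9, N4, and back to H8. Is that the shape of the saddle point?

A: Yes, at the transition state the reacting atoms form a ring of six atoms.

B: Where do the geometries come from?

A: The saddle point and the minima on both sides were optimised at B3LYP-D3(BJ)/def2-SVP. Every other level is a single point on those structures.

B: Then the open questions are these. How high is the climb at the geometry's own level? How much does the number move when the level is changed? Which way does each shift go? Give me the convention before any energy.

A: Here barriers are counted from the minimum at the reactant end of the path; unless something else is named they are given in electronic energy, in the gas phase, at B3LYP-D3(BJ)/def2-SVP. At the geometry's own level the step has a barrier of 43.1 kcal/mol in electronic energy above the minimum at the reactant end of the path at B3LYP-D3(BJ)/def2-SVP in the gas phase. Between reactant and the pair of fragments the calculation finds a 10.6 kcal/mol reaction energy in electronic energy between the minima at the two ends of the path at B3LYP-D3(BJ)/def2-SVP in the gas phase.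

B: Now the same name without the dispersion term.

A: That single point yields a barrier of 43.4 kcal/mol in electronic energy above the minimum at the reactant end of the path at B3LYP/def2-SVP//B3LYP-D3(BJ)/def2-SVP in the gas phase. Set against B3LYP-D3(BJ)/def2-SVP, B3LYP/def2-SVP//B3LYP-D3(BJ)/def2-SVP moves the barrier, counted from the minimum at the reactant end of the path, by 0.3 kcal/mol, which counts as about the same, both in electronic energy in the gas phase. For the two ends it comes to an 8.7 kcal/mol reaction energy in electronic energy between the minima at the two ends of the path at B3LYP/def2-SVP//B3LYP-D3(BJ)/def2-SVP in the gas phase.

B: Next the two levels with the other basis set, one at a time.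

A: The Minnesota one comes next, with a barrier of 50.0 kcal/mol in electronic energy above the minimum at the reactant end of the path at M06-2X/def2-TZVP//B3LYP-D3(BJ)/def2-SVP in the gas phase. Set against B3LYP-D3(BJ)/def2-SVP, M06-2X/def2-TZVP//B3LYP-D3(BJ)/def2-SVP raises the barrier, counted from the minimum at the reactant end of the path, by 6.9 kcal/mol, both in electronic energy in the gas phase. Its value for the fragmentation as a whole is a 16.0 kcal/mol reaction energy in electronic energy between the minima at the two ends of the path at M06-2X/def2-TZVP//B3LYP-D3(BJ)/def2-SVP in the gas phase.

B: And the remaining level, what does it say of the two ends and of the climb?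

A: For the two ends it has a 16.0 kcal/mol reaction energy in electronic energy between the minima at the two ends of the path at ωB97M-V/def2-TZVP//B3LYP-D3(BJ)/def2-SVP in the gas phase. For the climb it has a barrier of 51.1 kcal/mol in electronic energy above the minimum at the reactant end of the path at ωB97M-V/def2-TZVP//B3LYP-D3(BJ)/def2-SVP in the gas phase.

B: And its shift against the starting level?

A: Set against B3LYP-D3(BJ)/def2-SVP, ωB97M-V/def2-TZVP//B3LYP-D3(BJ)/def2-SVP raises the barrier, counted from the minimum at the reactant end of the path, by 8.0 kcal/mol, both in electronic energy in the gas phase.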